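In `COC(=O)[C:7]1=[C:5](c2ccco2)[CH2:9][N:2]=[N:8][CH2:3]1>>COC(=O)[C:7]([C:5](c1ccco1)=[CH2:9])=[CH2:3].[N:2]#[N:8]`, the bonds that have to break are C9-N2 and C3-N8, each a link between a ring carbon and a ring nitrogen. The step drawn here, read from left to right, is a retro-Diels-Alder loss of dinitrogen from a 3,6-dihydropyridazine to a diene. The starting molecule `COC(=O)[C:7]1=[C:5](c2ccco2)[CH2:9][N:2]=[N:8][CH2:3]1` is a six-membered ring of four carbons and two nitrogens, read round as C7, C5, C9, N2, N8, C3. N2 and N8 are neighbours joined by a double bond, and each carries one methylene carbon: C9 on N2, C3 on N8. Each of these methylene carbons holds two hydrogens and is also bonded to one end of the ring's carbon-carbon double bond, C5-C7: C9 to C5 and C3 to C7. C5 carries a furan ring, joined through the furan carbon next to its oxygen. C7 carries a methyl ester group, joined through the carbonyl carbon. Neither C5 nor C7 bears a hydrogen. With C9-N2 and C3-N8 gone, N2 and N8 leave as `[N:2]#[N:8]`, and N8-N2 becomes a triple bond. C5-C7 drops to a single bond. C9-C5 rises to a double bond, and C7-C3 rises to a double bond. The organic product `[CH2:3]=[C:7]([C:5](=[CH2:9])c1ccco1)C(=O)OC` is an open chain, C9, C5, C7, C3, with a methylene group at each end. Every barrier here is an electronic energy at B3LYP-D3(BJ)/def2-SVP; each barrier stands above the reactant at its lowest located minimum; nothing was optimised in a solvent model: the gas-phase geometries are kept, and the energy in such a model is computed on them as they are. For this step a barrier of 11.0 kcal/mol in the gas phase stands beside one of 11.7 kcal/mol in a conductor-like polarizable continuum model of toluene, and the shift is +0.7 kcal/mol. Across the 345 steps counted in this class, the same change of medium shifts the barrier by +1.0 kcal/mol in the median, and by +0.5 kcal/mol to +1.2 kcal/mol in eight of ten; this step, itself counted, lies within that span. Where a further step of this class comes in, the estimate of the barrier in the conductor-like model of toluene is the value in the gas phase plus 1.0 kcal/mol, the margin being 0.5 kcal/mol, the span's greatest distance from the median; that margin is on the change of medium alone. With this step's own numbers the rule reads 11.0 kcal/mol plus 1.0 kcal/mol, or 12.0 kcal/mol; computed in the conductor-like model of toluene, the barrier is 11.7 kcal/mol, a distance of 0.3 kcal/mol, inside the margin; without the 1.0 kcal/mol of the rule the gap is 0.7 kcal/mol.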